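The reaction `C[C:6](=O)[C@@:8]1(c2ccoc2)[CH:1]=[CH:9][CH:7]=[CH:3]1>>C[C:6](=O)[C@@H:1]1[C:8](c2ccoc2)=[CH:3][CH:7]=[CH:9]1` starts from a ring carbon, C8, that carries two groups: an acetyl group, attached through its carbonyl carbon C6, and a furan ring, attached through a carbon that is not next to the furan oxygen.

As drawn, from left to right, this step is a [1,5]-sigmatropic shift of an acyl group around a cyclopentadiene ring.

What does the ring of the reactant look like? It has five carbons, running C8, C1, C9, C7, C3 and back to C8. C8 is saturated and bears no hydrogen, while each of the four other ring carbons bears one hydrogen. C1-C9 and C7-C3 are the two double bonds of the diene, and C9-C7 is the single bond between them.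

Which atoms stand next to the reacting carbon? C1 and C3 are the two ring neighbours of C8, and as drawn both are doubly bonded carbons with one hydrogen each. The acetyl group goes to C1, and C6 stays unbonded to C3.

What stays as it is? C6 keeps its methyl group and its carbonyl oxygen, and the furan ring stays on C8, with its own bonds as drawn.

Which bonds to the acetyl group change? C6-C8 breaks and C6-C1 forms. One bond is lost and one is new.

Which bonds of the ring change? C1-C9 drops to a single bond, and C7-C3 drops to a single bond. C8-C3 rises to a double bond, and C9-C7 rises to a double bond. The ring itself stays closed, with the same five carbons.

What is new in the product, `C[C:6](=O)[C@H:1]1[CH:9]=[CH:7][CH:3]=[C:8]1c1ccoc1`? C1 is now the saturated ring carbon: it bears the acetyl group and its hydrogen, and it is a stereocentre as drawn. C8 now bears the furan ring alone.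

In this class one molecule passes through the saddle point; level, geometries and harmonic frequencies: B3LYP-D3(BJ)/def2-SVP; an ideal gas, 298.15 K, 1 atm; barriers count from the reactant at its lowest located minimum.

From electronic to Gibbs free energy a barrier adds three changes: zero-point energy, thermal enthalpy, and entropy times minus the temperature.

19.0 kcal/mol in electronic energy, 18.6 kcal/mol in free energy: a correction of -0.4 kcal/mol.

Over 145 counted reactions of the class: a median of -0.6 kcal/mol, -1.4 kcal/mol to +0.1 kcal/mol for four in five; here it lies inside that range.

For a further reaction of the class: its electronic barrier less 0.6 kcal/mol, margin 0.8 kcal/mol: enough in at least four of five counted reactions.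

Here: 18.4 kcal/mol with the median correction, 18.6 kcal/mol by the calculation: 0.2 kcal/mol apart, inside the margin.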